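The drawn structures come first: `n1c2c(c(nc1[C:6]#[CH:2])NOC)ncn2[C@H]1[C@@H]([C@@H]([C@@H](CO)O1)O)O.Fc1ccc(cc1)C[N:8]=[N+:1]=[N-:4]>>c1(NOC)nc(nc2n([C@@H]3O[C@H](CO)[C@@H](O)[C@H]3O)cnc21)-[c:6]1[n:8]([n:1][n:4][cH:2]1)Cc1ccc(F)cc1`. In kind, the step is a cycloaddition of an azide to a terminal alkyne that gives the 1,5-triazole. What can be trusted before any number appears? Only the connectivity. In the substrate, C6 stands directly on a ring carbon flanked by two ring nitrogens, and the terminal carbon C2 carries its hydrogen and nothing else. The methoxyamino group and the sugar ring sit on other atoms of that ring system. In the fluorobenzyl azide, N8 bears the methylene of the fluorobenzyl group, N1 in the middle carries the formal positive charge, and N4, the terminal nitrogen, carries the formal negative charge. So one pairing joins the two atoms that carry substituents, C6 and N8, and the other joins the two that carry no carbon group, C2 and N4. Both energies and geometries were produced by a neural network potential, OrbMol v2. The potential imitates ωB97M-V with def2-TZVPD. A small network taught on related steps at the potential's target DFT level corrected geometries and energies alike.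

Two bonds form, C2-N4 and C6-N8, and the product holds a five-membered ring with three nitrogens. A drawing cannot say what the saddle point looks like, so the questions have to be put one at a time. Are the two new contacts equally long there? Which one is the shorter? At the saddle point, C6-N8 in the transition state, 2.17 Å, is longer than C2-N4, 2.09 Å. What do those distances stand against? The calculation gives C2-N4 measuring 1.35 Å at the path's end, with C6-N8 measuring 1.35 Å at the product end.

A distance alone does not tell how much bonding is present, so what do the bonds carry? Here, bond orders (Wiberg) and charges are those of GFN2-xTB. The saddle point has a C2-N4 bond order of 0.31 at the saddle and a C6-N8 bond order of 0.23. What of the bonds that lose order? The substrate's side shows a C2-C6 bond order of 2.54. The azide's side shows an N8-N1 bond order of 1.49 and an N1-N4 bond order of 2.05.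

Next, what does this arrangement cost, and what stands behind the figure? Throughout, counting starts at the two partners' complex, with gas-phase electronic energy. The step requires an activation barrier of 22.6 kcal/mol. And what separates the two sides in energy? The calculation puts the step at an energy change of -70.5 kcal/mol, from the first minimum to the last. The start is one located arrangement of the partners, in one conformer, which need not be the lowest.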